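How high is the barrier of this step, and what do its two changing bonds look like at the saddle point? The step as drawn is `o1c(nc2c1c(C[N:4](C)CCN(C)C)ccc2)N.[Br:3][CH2:7]C=C>>C=C[CH2:7][N@+:4](C)(CCN(C)C)Cc1cccc2nc(N)oc12.[Br-:3]`. The drawing shows an SN2 attack on an alkyl halide by a tertiary amine.

The substrate holds two tertiary amine nitrogens. The reacting one, N4, bears a methyl group, a methylene linked to the fused ring system and a two-carbon chain that carries the dimethylamino group. In the allyl bromide, C7 is a methylene bonded to Br3 and to the vinyl group. One bond forms, N4-C7, and one breaks, C7-Br3. In the product N4 has four carbon substituents and a formal positive charge, and Br3 is a bromide anion. The dimethylamino nitrogen and the amino group on the ring keep their bonds as drawn, and the carbon-carbon double bond of the allyl bromide stands unchanged in the product.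

The drawing leaves three points open. How long are the two bonds at the transition state, what are their bond orders, and which partner gives up electrons? Take the lengths. The calculation yields a C7-Br3 separation of 1.97 Å at the reactant end. The saddle point shows an N4-C7 distance of 2.09 Å and C7-Br3 at 2.56 Å at the saddle point. The other side of the step has N4-C7 at 1.53 Å at the product end.

What bond orders belong to the saddle point? Here Wiberg bond orders and charges are those of GFN2-xTB. The computed structure has N4-C7 with a bond order of 0.30 at the saddle point and C7-Br3 with a bond order of 0.46.

Which partner gives up electrons? The substrate has given up charge at the transition state, and the allyl bromide has taken up charge at the saddle point.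

That leaves the height of the step. As a convention, gas-phase free energy (Grimme's treatment of low modes, at 298 K and 1 atm) is meant, measured from the two partners' complex, if nothing else is said. The source of energies and coordinates is a neural network potential, OrbMol v2. The calculation gives this step a barrier that comes to 26.8 kcal/mol. The barrier comes from one starting conformer. The potential was built to copy ωB97M-V with def2-TZVPD.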